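`COC(=O)C[N+:9](=[CH2:7])[O-:1].CN(C)/[CH:4]=[CH:8]/C#N`

The ring of atoms in which the bonds change has five members, O1, N9, C7, C8 and C4, and they come from two molecules: `COC(=O)C[N+:9](=[CH2:7])[O-:1].CN(C)/[CH:4]=[CH:8]/C#N>>COC(=O)C[N:9]1[CH2:7][C@H:8](C#N)[C@@H:4](N(C)C)[O:1]1`. The step drawn here, read from left to right, is a 1,3-dipolar cycloaddition of a nitrone to an alkene.

Start with the nitrone `[CH2:7]=[N+:9]([O-:1])CC(=O)OC`. There N9 carries the formal positive charge. It is joined to O1, which carries the formal negative charge, to C7, a methylene end held by a double bond, and to a carbon that leads on to the ester group. The alkene `CN(C)/[CH:4]=[CH:8]/C#N` has its double bond between C4 and C8. C4 bears the dimethylamino group and C8 bears the cyano group.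

Now read the product `COC(=O)C[N:9]1[CH2:7][C@H:8](C#N)[C@@H:4](N(C)C)[O:1]1`. C7 stands between N9 and C8, C8 keeps the cyano group, C4 holds the dimethylamino group and O1, and O1 closes back to N9, which has become neutral. So two bonds form, C7-C8 and O1-C4. C7-N9 drops to a single bond, and C8-C4 drops to a single bond. The ester group, the cyano group and the dimethylamino group each stay on the atoms that carried them in the drawing. The transition state of this path is endo, with the cyano group as the reference group.

The setting, unless another is named: electronic energy, B3LYP-D3(BJ)/def2-SVP, the gas phase, with a barrier measured from the complex of the two partners. Charges are IAO charges and bond orders are Wiberg bond orders in the IAO basis.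

Where do C7, C8, O1 and C4 stand at the opening of the stretch in which the bonds change? The point at 1% of the stretch of the path in which the bonds change has an electronic energy at B3LYP-D3(BJ)/def2-SVP in the gas phase of 6.0 kcal/mol above the complex of the two partners, with 2.73 Å for C7-C8 (bond order 0.05), 2.54 Å for O1-C4 (0.06).

Where does the transition state lie? The transition state lies at 49% of the stretch of the path in which the bonds change.

How high does it stand? The calculation finds a barrier that comes to 17.9 kcal/mol in electronic energy above the complex of the two partners at B3LYP-D3(BJ)/def2-SVP in the gas phase. Beside it stands a barrier that comes to 19.2 kcal/mol in electronic energy above the complex of the two partners at ωB97M-V/def2-TZVP//B3LYP-D3(BJ)/def2-SVP in the gas phase.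

How much of their change in bond order have C7-C8 and O1-C4 made at the transition state? The two forming bonds have made 41% of their change in bond order at the transition state, on average: by that measure (under 40% early, over 60% late) it is central; where it lies on the way, in per cent of the stretch, is another measure. The path has a single stage.

How do C7, C8, O1 and C4 stand beyond the transition state? The point at 76% of the stretch of the path in which the bonds change has an electronic energy at B3LYP-D3(BJ)/def2-SVP in the gas phase of 7.9 kcal/mol above the complex of the two partners, with 1.72 Å for C7-C8 (bond order 0.82), 1.88 Å for O1-C4 (0.57). In the calculation, the path goes on beyond the point at 76% of that stretch: the energy there is still 17.1 kcal/mol above the minimum at the product end of the path. The step as drawn has a -9.2 kcal/mol reaction energy in electronic energy between the minima at the two ends of the path at B3LYP-D3(BJ)/def2-SVP in the gas phase.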